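`C[C:7](O/[CH:1]=[CH:2]\O)=[C:5]=O`

Two bonds have to be made here, C7-C1 and C2-C5. No bond is broken outright. Let me set the whole change down with its labels: `C[C:7](O/[CH:1]=[CH:2]\O)=[C:5]=O>>C[C@@:7]12O[C@@H:1]1[C@H:2](O)[C:5]2=O`.

I read the reactant `C[C:7](O/[CH:1]=[CH:2]\O)=[C:5]=O` atom by atom. C7 carries a methyl group and an ether oxygen. C7 is also doubly bonded to C5, and C5 is doubly bonded to its own oxygen. The ether oxygen leads on to C1. C1 is doubly bonded to C2, and C2 bears a hydroxyl group. So both reacting double bonds sit in one molecule, linked through a single oxygen atom.

Now the product `C[C@@:7]12O[C@@H:1]1[C@H:2](O)[C:5]2=O`. C7 is joined to C1, and C2 is joined to C5. That gives a four-membered carbon ring. The oxygen bridge between C7 and C1 is still there, so a three-membered ring stands fused to it. C7-C5 drops to a single bond. C1-C2 drops to a single bond. C5 keeps its carbonyl oxygen, and C2 keeps its hydroxyl group.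

The reacting atoms form a ring of four atoms at the transition state. These four carbon atoms are what I keep my eye on.

What is open? How high is the barrier? Where on the path does the transition state lie? Do the two new bonds change together or one after the other? How does the molecule stand near the product end?

I need my conventions settled. On the bonds: by bond order is meant the Wiberg bond order in the IAO basis, by charge the IAO charge. On the energies: unless something else is named, an energy here is an electronic energy at B3LYP-D3(BJ)/def2-SVP in the gas phase, and a barrier is counted from the minimum at the reactant end of the path.

I start walking from the reactant end and go to the top of the path. What I look at there is the pair of carbon-carbon distances across the four reacting atoms, each with its bond order. The optimised path shows that 37% into the stretch of the path in which the bonds change, the electronic energy at B3LYP-D3(BJ)/def2-SVP in the gas phase stands at 28.4 kcal/mol above the minimum at the reactant end of the path; C7-C1 is 2.00 Å long (bond order 0.25), C2-C5 is 1.85 Å long (0.53).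

That point is the top, and I commit to its position: the transition state comes at 37% of the stretch of the path in which the bonds change.

The height is the next thing to fix. The calculation finds a barrier in electronic energy above the minimum at the reactant end of the path at B3LYP-D3(BJ)/def2-SVP in the gas phase that comes to 28.4 kcal/mol. On the same geometry, the second method yields a barrier in electronic energy above the minimum at the reactant end of the path at ωB97M-V/def2-TZVP//B3LYP-D3(BJ)/def2-SVP in the gas phase that comes to 27.7 kcal/mol.

Now the sequence. I have two new bonds and one summit. Which of them moves first? Here the computed bond orders speak: along the path C2-C5 changes before C7-C1.

Does the path pause anywhere between the two changes? In the calculation, the path runs in one stage.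

I move on past the summit toward the product end. What I want to see now is the four-membered ring close to its final form. I look again at the same two distances and the same two bond orders, and at the energy that remains. Close to the product end, 98% into the stretch of the path in which the bonds change, the electronic energy at B3LYP-D3(BJ)/def2-SVP in the gas phase stands at 10.5 kcal/mol above the minimum at the reactant end of the path; C7-C1 is 1.56 Å long (bond order 0.83), C2-C5 is 1.55 Å long (0.90).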